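A: The forecaster could see the drawn structures, the bonds that change, the level and the medium, but it could see no number of the calculation. The step it faced is this: `C/[C:5]([N:6]=[N+:8]=[N-:7])=[N:3]\c1ccc(C#N)cc1>>C[c:5]1[n:6][n:8][n:7][n:3]1-c1ccc(C#N)cc1`. As drawn, from left to right, this step is an azide-tetrazole ring closure.

B: What can anyone read off that drawing?

A: On the left, C5 carries the methyl group and is double-bonded to N3. N3 carries an aryl ring with a cyano group in the para position. The azide chain runs from C5 through N6 and N8 to the terminal N7. On the right, N7 is bonded to N3, so N3-N7 forms. The product holds a five-membered ring of one carbon and four nitrogens.

B: Which feature of the drawing did the forecaster lean on for the height of the barrier?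

A: The aryl group, mainly. The forecaster reasoned that the cyano group would withdraw electron density from N3. It reasoned that N3 would then be a weaker nucleophile toward the azide terminus, and that the barrier would be a bit higher than with an electron-rich aryl group. The methyl group on C5 was expected to help a little. The forecaster also reasoned that the closure would be exothermic, which would keep the barrier in check.

B: And the new bond at the saddle point?

A: The forecaster expected N3-N7 to be still quite long there. It reasoned that the energy gain of the ring would arrive late, and that the azide would need only modest bending.

B: What look of the transition state would follow from that?

A: With a long forming bond and a ring still far from its final geometry, an early transition state should result. The forecaster committed to that position, and it committed to a figure for the barrier and for the forming bond.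

B: Now the calculation. What does the saddle point look like?

A: The optimised structure has a single imaginary frequency of 262i cm-1, with N3-N7 at 2.14 Å at the transition state. The forecast of 2.05 Å for N3-N7 was 0.09 Å too short, which counts as a hit.

B: Where does that bond finish?

A: The path closes with N3-N7 at 1.36 Å at the product end of the path.

B: How high is the climb to the saddle point?

A: Energies are given in electronic energy at ωB97M-V/def2-TZVP//B3LYP-D3(BJ)/def2-SVP in the gas phase, unless something else is named, and a barrier is counted from the minimum at the reactant end of the path. The climb comes out as a 15.7 kcal/mol barrier in electronic energy above the minimum at the reactant end of the path at ωB97M-V/def2-TZVP//B3LYP-D3(BJ)/def2-SVP in the gas phase. The blind forecast of 19.0 kcal/mol for the barrier in electronic energy above the minimum at the reactant end of the path at ωB97M-V/def2-TZVP//B3LYP-D3(BJ)/def2-SVP in the gas phase was 3.3 kcal/mol too high.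

B: And the balance between the two ends?

A: Closing the ring comes with a -15.5 kcal/mol reaction energy in electronic energy between the minima at the two ends of the path at ωB97M-V/def2-TZVP//B3LYP-D3(BJ)/def2-SVP in the gas phase.

B: Then the bonds themselves. What do they look like at the saddle point?

A: Charges are IAO charges and bond orders are Wiberg bond orders in the IAO basis, at B3LYP-D3(BJ)/def2-SVP. The ring-closing contact has an N3-N7 bond order of 0.34 at the transition state. Beside it stand a C5-N6 bond order of 1.17, an N3-C5 bond order of 1.65 and an N8-N7 bond order of 2.21.

B: What charges sit on the two ends of the new bond?

A: N3 has a charge of -0.31 e on N3 at the reactant end of the path, then a charge of -0.24 e on N3 at the transition state. N7 has a charge of -0.11 e on N7 at the reactant end of the path, then a charge of -0.06 e on N7 at the transition state.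

B: How far has the new bond come, and how does the path run?

A: N3-N7 has covered 26% of the way to its product bond order. Along the path the bonds change in one stage. On the position of the saddle point along the path, the blind forecast that the transition state would be early holds: this is an early transition state.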